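`c1ccc([C:6]#[N+:9][S-:3])cc1.FC(F)(F)C[C:7]#[CH:2]>>FC(F)(F)C[c:7]1[c:6](-c2ccccc2)[n:9][s:3][cH:2]1`

`c1ccc([C:6]#[N+:9][S-:3])cc1.C1COC(C[C:7]#[CH:2])O1>>c1ccc(-[c:6]2[n:9][s:3][cH:2][c:7]2CC2OCCO2)cc1`

The two reactions shown share their class: either one, taken from left to right as drawn, is a 1,3-dipolar cycloaddition of a nitrile sulfide to an alkyne.

Same in both reactions: the nitrile sulfide, a chain of C6, N9 and S3 with the phenyl ring on C6, a formal positive charge on N9 and a formal negative charge on S3. Its partner on the left-hand side is a terminal alkyne, with C7 and C2 joined by a triple bond and a hydrogen on C2. Two molecules go in, one comes out. The right-hand side of each reaction is a single molecule with a five-membered ring made of one sulfur, one nitrogen and three carbons, and it has no formal charges. Reading round the ring: C6, N9, S3, C2, C7. Two new bonds close it: C6-C7 forms and S3-C2 forms. Nothing comes apart, as drawn. C6-N9 and C7-C2 are triple bonds on the left-hand side; on the right-hand side each of these atom pairs is still bonded, as a ring bond, and the two triple bonds are gone. Now the one changed group: the trifluoromethyl member carries a trifluoromethyl group where the 1,3-dioxolan-2-yl member carries a 1,3-dioxolan-2-yl group. In both, that group hangs on a methylene carbon, and the methylene carbon stands on C7. Note for later: the group is one carbon away from C7, off the atoms whose bonds change but on one of their neighbours, on both sides of the reaction; on the right-hand side C7 is a ring atom between C6 and C2.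

Reactants and products keep their gas-phase structures, and the solvent model is applied to these in a single-point calculation; lower means further towards the negative; at 1.0 kcal/mol or less apart, two reaction energies are too close to call; for both members the reaction energy is taken between the separate, relaxed molecules of the two sides, right-hand side less left-hand side; only the medium changes; the reaction energies stay electronic and at B3LYP-D3(BJ)/def2-SVP.

In the gas phase the reaction energy of the trifluoromethyl member is -80.6 kcal/mol and that of the 1,3-dioxolan-2-yl member -81.9 kcal/mol: a difference of 1.3 kcal/mol, and the 1,3-dioxolan-2-yl member lies lower.

The trifluoromethyl member's reaction energy in a conductor-like polarizable continuum model of acetonitrile amounts to -76.9 kcal/mol, the 1,3-dioxolan-2-yl member's to -77.4 kcal/mol: a difference of 0.5 kcal/mol, too close to call.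

The difference, the 1,3-dioxolan-2-yl member's reaction energy less the trifluoromethyl member's, is what a formal exchange would cost or give: the 1,3-dioxolan-2-yl member's reaction forwards together with the trifluoromethyl member's backwards.

On going from the gas phase to the conductor-like model of acetonitrile the reaction energy of the trifluoromethyl member shifts by +3.7 kcal/mol, the one of the 1,3-dioxolan-2-yl member by +4.5 kcal/mol: the difference goes from -1.3 kcal/mol to -0.5 kcal/mol, a change of 0.8 kcal/mol.

From 325 reactions of this class 434 pairs were formed and counted: a pair's difference changes by a median of 0.4 kcal/mol, against 3.4 kcal/mol for a reaction energy alone, both as sizes; in eight pairs out of ten the change is 0.9 kcal/mol or less; of 229 pairs with a lower member in the gas phase, that member is still the lower in the conductor-like model of acetonitrile in 196, the other one in 6, and the call is too close in 27; this pair was itself counted for the class.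

For a pair of the class that was not counted, the difference in the gas phase serves as the estimate in the conductor-like model of acetonitrile, to within 0.9 kcal/mol eight times out of ten; in 196 of the 229 ranked pairs the lower member stays the same; one reaction energy alone shifts by 3.4 kcal/mol in the median, at least double the 0.4 kcal/mol of a difference; whether the continuum model is right in itself, these counts do not say.

Carried over unchanged, this pair's difference would be off by 0.8 kcal/mol, within the 0.9 kcal/mol allowed; the 1,3-dioxolan-2-yl member lies lower in the gas phase, while in the conductor-like model of acetonitrile no lower member can be named.

How often such an estimate holds was counted on some computed cases of the class; for further cases it may hold less often.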